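Notes to self on a four-centre exchange, forecast against calculation. The forecaster had the two drawn reactants, the drawn product, the list of bonds that change, the level of theory and the medium. It had no geometry, no energy and no bond order from the calculation.

The reaction is `C/[CH:7]=[CH:8]\N.C=[CH:4][NH2:1]>>C=[CH:4][C@@H:8](N)[C@@H:7](C)[NH2:1]`. To fix the names: partner A is `C=[CH:4][NH2:1]`, which bears N1 and C4, and partner B is `C/[CH:7]=[CH:8]\N`, which bears C7 and C8. Reading the drawings: C8-C4 forms, C7-N1 forms, and N1-C4 breaks. The terminal double bond next to C4 is drawn the same on both sides. C8 carries an amino group and C7 carries a methyl group. The reacting atoms N1, C4, C8 and C7 form a ring of four atoms at the transition state.

Now the forecast, retold briefly. The forecaster reasoned that a sigma bond and a pi bond are traded here for two sigma bonds in a four-centre array. It reasoned that such a suprafacial array is forbidden by orbital symmetry as a thermal process. It thought that the bond to be given up is a strong one to an unsaturated carbon, so the barrier should lie above that of allowed pericyclic steps. The forecaster argued that the amino group makes C8 the nucleophilic end (a mistake, since in this enamine that end is C7), and that N1 could leave with its lone pair and reattach at C7. It expected this push and pull to take something off the cost. The forecaster thought that the geometry of the four-membered array would still keep the cost up, and that the sigma bond would have to stretch before the carbon-carbon bond is there. For the geometry it expected the new carbon-carbon contact to be still long. It expected the carbon-nitrogen bond to be stretched past its usual length while still holding on. The forecaster judged making and breaking to be in balance, so the saddle point should be central.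

On to the calculated structure, starting with the carbon-carbon contact. The optimised saddle point has a C8-C4 distance of 1.79 Å at the transition state, and the path ends with a C8-C4 distance of 1.51 Å at the product end of the path. The blind forecast of 2.10 Å for C8-C4 at the transition state came out 0.31 Å too long. Next the bond that has to go. It starts as an N1-C4 distance of 1.38 Å at the reactant end of the path and the saddle point shows an N1-C4 distance of 1.50 Å at the transition state. For this length, the forecast of 1.95 Å for N1-C4 came out 0.45 Å too long. The remaining side of the ring, for my own reference: C7-N1 at the transition state, 1.91 Å, is longer than N1-C4, 1.50 Å. The vibrational analysis finds a single imaginary frequency of 502i cm-1, and of the stretching of the three forming and breaking bonds in the imaginary mode, C7-N1 makes up 77%.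

How far have the bonds come? A convention before that: by bond order is meant the Wiberg bond order in the IAO basis, by charge the IAO charge, at B3LYP-D3(BJ)/def2-SVP. In these terms C8-C4 has made 63% of its change in bond order at the transition state, and C7-N1 has made 50% of its change in bond order. For the bond that is given up, N1-C4 has made 23% of its change in bond order. Averaged, the three forming and breaking bonds have made 45% of their change in bond order on average. Along the path the bonds change in one stage. On the position of the saddle point, the blind forecast that the transition state would be central holds: the saddle point is central.

Finally the energies, with the convention up front: what follows is electronic energy at M06-2X/def2-TZVP on geometries from B3LYP-D3(BJ)/def2-SVP in the gas phase wherever nothing else is named, with each barrier counted from the separated molecules. What does it cost to bend each molecule into shape? The calculation asks for 33.0 kcal/mol of electronic energy to distort partner A into its transition-state shape at B3LYP-D3(BJ)/def2-SVP in the gas phase. The other side needs 29.1 kcal/mol of electronic energy to distort partner B into its transition-state shape at B3LYP-D3(BJ)/def2-SVP in the gas phase. Against these stands an electronic interaction energy of -2.8 kcal/mol between the two distorted partners at the transition state at B3LYP-D3(BJ)/def2-SVP in the gas phase. At the geometry level the result is a barrier of 59.4 kcal/mol in electronic energy above the separated molecules at B3LYP-D3(BJ)/def2-SVP in the gas phase. The single point on that geometry yields a barrier of 63.8 kcal/mol in electronic energy above the separated molecules at M06-2X/def2-TZVP//B3LYP-D3(BJ)/def2-SVP in the gas phase. The blind forecast of 52.0 kcal/mol for the barrier in electronic energy above the separated molecules at M06-2X/def2-TZVP//B3LYP-D3(BJ)/def2-SVP in the gas phase came out 11.8 kcal/mol too low.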